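`Br[C:4]([CH:8]=[CH2:1])=[CH2:5].C1COC([CH:9]=[O:6])O1>>Br[C:4]1=[CH:8][CH2:1][O:6][C@@H:9](C2OCCO2)[CH2:5]1`

`Br[C:4]([CH:8]=[CH2:1])=[CH2:5].CC(=O)OC[CH:9]=[O:6]>>CC(=O)OC[C@@H:9]1[CH2:5][C:4](Br)=[CH:8][CH2:1][O:6]1`

The pair shown is made of two reactions of a single class: each time, from left to right as drawn, a hetero-Diels-Alder reaction of a diene with a heterodienophile.

Both reactions have the same diene on the left-hand side: a chain of four carbons, C5, C4, C8 and C1, with a double bond at each end and a bromine on C4. Beside it stands an aldehyde, with C9 double-bonded to O6. In the 1,3-dioxolan-2-yl member, C9 carries a 1,3-dioxolan-2-yl group; in the acetoxymethyl member, it carries an acetoxymethyl group. The right-hand side of each reaction is a single molecule with a new ring of six atoms: C5, C4, C8, C1, O6 and C9. Two bonds form in both members: C5-C9 joins one end of the diene to the aldehyde carbon, and C1-O6 joins the other end to the aldehyde oxygen. The double bonds of the left-hand side are gone: C5-C4, C8-C1 and C9-O6 each drop to a single bond. C4-C8 rises to a double bond. The one group that changes from member to member sits directly on C9, an atom whose bonds change. On the left, C9 is the aldehyde carbon; on the right, it is a ring carbon bonded to O6 and C5. The 1,3-dioxolan-2-yl group is attached through the carbon between its two oxygens, the acetoxymethyl group through its methylene carbon.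

Lower means more negative or less positive, and a lower member is named only where the two differ by more than 1.0 kcal/mol; one definition serves both members: right-hand side less left-hand side, taken between the separate, relaxed molecules of the two sides; reactants and products keep the structures optimised at B3LYP-D3(BJ)/def2-SVP, at whichever level their energy is computed; only the level changes; the reaction energies stay electronic and in the gas phase.

At B3LYP/def2-SVP, -27.9 kcal/mol is computed as the reaction energy of the 1,3-dioxolan-2-yl member, -21.7 kcal/mol as that of the acetoxymethyl member: the 1,3-dioxolan-2-yl member is lower in reaction energy by 6.2 kcal/mol.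

For the reaction energy at B3LYP-D3(BJ)/def2-SVP the calculation returns -34.2 kcal/mol for the 1,3-dioxolan-2-yl member and -30.9 kcal/mol for the acetoxymethyl member: a difference of 3.3 kcal/mol, and the 1,3-dioxolan-2-yl member lies lower.

On paper, the acetoxymethyl member's reaction forwards and the 1,3-dioxolan-2-yl member's backwards add up to an exchange, whose energy is the acetoxymethyl member's reaction energy less the 1,3-dioxolan-2-yl member's.

The step from B3LYP/def2-SVP to B3LYP-D3(BJ)/def2-SVP changes the reaction energy of the 1,3-dioxolan-2-yl member by -6.3 kcal/mol and that of the acetoxymethyl member by -9.2 kcal/mol; the difference between the two changes by 2.9 kcal/mol, from +6.2 kcal/mol to +3.3 kcal/mol.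

For 1,499 counted pairs from 1,358 reactions of the class, a pair's difference changes by a median of 0.4 kcal/mol, against 6.8 kcal/mol for a reaction energy alone, both as sizes; in eight pairs out of ten the change is 1.3 kcal/mol or less; a lower member can be named at B3LYP/def2-SVP in 1,148 pairs: at B3LYP-D3(BJ)/def2-SVP the same member is lower in 1,013, the other in 6, and the call is too close in 129; this pair was itself counted for the class.

For a pair of the class that was not counted, take the difference at B3LYP-D3(BJ)/def2-SVP to be its value at B3LYP/def2-SVP: within 1.3 kcal/mol of that value eight times out of ten; of the 1,148 ranked pairs the ranking survives in 1,013; a difference changes by 0.4 kcal/mol in the median, a reaction energy on its own shifts by 6.8 kcal/mol: at least twice as much; the accuracy of either level is not what these counts test.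

For this pair the rule is off by 2.9 kcal/mol, a miss outside the 1.3 kcal/mol that covers eight pairs in ten; and the 1,3-dioxolan-2-yl member keeps the lower reaction energy from B3LYP/def2-SVP to B3LYP-D3(BJ)/def2-SVP.

How often such an estimate holds was counted on some computed cases of the class; for further cases it may hold less often.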